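Methyl groups stand beside the moving bond in every structure of this set, and hydrogens, ring nitrogens and a trifluoromethyl group share those positions with them.

Molecule A is `CCC(CC)Nc1cc(C)[n:8][c:7]2n1n[c:2](C)[c:1]2-[c:4]1[c:5]([CH3:3])cc(N(C)C)n[cH:6]1`. Its C4-C1 bond joins a pyridine ring to the pyrazole part of a pyrazole fused to a pyrimidine. The pyridine carries a dimethylamino group on the carbon next to its ring nitrogen, and the pyrimidine carries a methyl group and an amino group bearing a branched pentyl chain. Around C4-C1 of molecule A, C6 bears a hydrogen, C5 bears a methyl group, C7 belongs to a fused ring and C2 bears a methyl group.

Molecule B is `COc1ccc2cc(-c3c(-c4ccncc4)[n:11][c:12](-[c:13]4[cH:9]cc(S(C)(=O)=O)c[c:15]4[CH3:14])[n:10]3C)ccc2c1`. Its C13-C12 bond joins a benzene ring to an imidazole ring, and a methylsulfonyl group sits on the benzene carbon opposite C13. The imidazole also carries a pyridine ring, attached next to N11, and a methoxynaphthyl group, attached next to N10. Around C13-C12 of molecule B, C15 bears a methyl group, C9 bears a hydrogen, N10 bears a methyl group and N11 is bare.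

Molecule C is `C[c:21]1c(/C=C2\SC(=O)NC2=O)c[c:17]([CH3:22])[n:18]1-[c:24]1[c:16]([C:19](F)(F)F)ccc[cH:20]1`. Its N18-C24 bond joins a pyrrole ring, through the ring nitrogen, to a benzene ring. The pyrrole also carries a thiazolidinedione ring through a methylidene link, and that ring holds a sulfur atom, a ring nitrogen and a pair of carbonyl groups. Next to the axis of molecule C, C21 bears a methyl group, C17 bears a methyl group, C20 bears a hydrogen and C16 bears a trifluoromethyl group.

Each shows the passage of two joined aromatic rings through one plane. They differ far from the moving part too, and the numbers hold all of it. Which of these passages costs the least energy, and which the most?

All of this is for the gas phase, in electronic energy, with barriers taken from the minimum where the turn starts. The level is a learned one: OrbMol v2, a neural network potential that copies ωB97M-V/def2-TZVPD; each barrier comes from one starting conformer only. In each case one way over the top was computed, and others may exist.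

The first passage sets the pyridine ring against the fused system. Going through the plane brings C5 of molecule A past C7 and C6 past C2. The twist about C4-C1 of molecule A is about 55° in the form it leaves, 0° at the transition state and about 55° in the form it reaches. H3···N8 of molecule A at 2.43 Å is the closest contact on its side at the transition state. Here H3 sits on the methyl group at C5, and N8 is the pyrimidine nitrogen bonded to C7. The computed profile gives a 12.4 kcal/mol barrier for molecule A, and 0.0 kcal/mol parts the two ends of molecule A, which count as level.

The second passage sets the benzene ring against the imidazole. At the transition state C15 of molecule B faces N11 and C9 faces N10. The twist about C13-C12 of molecule B moves from about 50° through 4° at the transition state to about 55°. H14···N11 of molecule B at 2.48 Å is the closest contact on its side at the transition state. Here H14 sits on the methyl group at C15. The same treatment yields a 6.3 kcal/mol barrier for molecule B. Counted from the start, the final form of molecule B is 1.4 kcal/mol higher.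

The third passage sets the benzene ring against the pyrrole. Going through the plane brings C17 of molecule C past C20 and C21 past C16. At the transition state the twist about N18-C24 of molecule C comes to 16°; it is about 90° in the form it leaves and about 85° in the form it reaches. The group joined through C16-C19 of molecule C turns along with it. The nearest approach on the other side of molecule C is H22···H20 at 1.91 Å. Here H22 sits on the methyl group at C17, and H20 sits on C20. The path over the top requires a barrier of 39.5 kcal/mol for molecule C. The two minima of molecule C lie 0.0 kcal/mol apart, too little to call one the lower.

The barriers rise in the order molecule B, molecule A, molecule C.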